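Notes on this step, for later. The forecaster had the structures, the bonds that change, the level, the medium and the question. It had no energy, no length and no bond order from the calculation, and everything it wrote came from looking at this drawing: `Clc1ccc([N:3]=[N+:2]=[N-:6])cc1.C[C:4]#[C:8]C(F)(F)F>>C[c:4]1[n:3](-c2ccc(Cl)cc2)[n:2][n:6][c:8]1C(F)(F)F`.

As drawn, from left to right, this step is a 1,3-dipolar cycloaddition of an azide to an alkyne.

Partner A is `[N-:6]=[N+:2]=[N:3]c1ccc(Cl)cc1`, which bears N2, N3 and N6, and partner B is `C[C:4]#[C:8]C(F)(F)F`, which bears C4 and C8.

Reading the drawing: N3 carries the para-chlorophenyl ring, N2 sits in the middle of the chain and N6 is the bare terminal nitrogen. On the other molecule, C4 carries a methyl group and C8 carries the trifluoromethyl group. Two bonds form, N3-C4 and N6-C8, and the drawing shows no bond breaking. The product is a five-membered ring of three nitrogens and two carbons. Going round it, the atoms run N3, N2, N6, C8, C4.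

Now the forecast, from the structures alone. The forecaster thought that the trifluoromethyl group pulled electron density out of the triple bond. It mistook N6 for the nucleophilic end, which in an azide is the substituted nitrogen, and it wrongly judged N3 the less nucleophilic end with its aryl ring attached. The forecaster reasoned that the electronic pull at C8 would outweigh the size of the group sitting there. The forecaster expected N6-C8 to be the more advanced of the two partial bonds, and it expected N3-C4 to trail somewhat. It also thought that the methyl group on C4 would hold N3-C4 back. For the overall geometry the forecaster pictured two partial bonds, an azide only partly bent and an alkyne only partly distorted. The forecaster concluded that the transition state should sit neither early nor late but about midway.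

For the barrier the forecaster started from the electronic barrier of the concerted event. It argued that the loss of translational and rotational freedom would add a free-energy penalty on top of that. It expected the electron-poor alkyne to take a little off the result.

Now the calculation, geometry to begin with. The optimised saddle point has N3-C4 at 2.27 Å at the transition state.

The forecast of 2.28 Å for N3-C4 is 0.01 Å longer than the calculated value and counts as a hit.

On the trifluoromethyl side sits N6-C8 at 2.12 Å.

The forecast of 2.16 Å for N6-C8 is 0.04 Å longer than the calculated value and counts as a hit.

For scale, the finished ring has N3-C4 at 1.37 Å at the product end of the path and N6-C8 at 1.36 Å.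

Distances alone leave open how much bonding is there. By bond order is meant the Wiberg bond order in the IAO basis, by charge the IAO charge, at B3LYP-D3(BJ)/def2-SVP. In those terms the saddle point has N3-C4 with a bond order of 0.24 at the transition state and N6-C8 with a bond order of 0.31. The multiple bonds of the two partners appear as N2-N6 with a bond order of 2.14 and C4-C8 with a bond order of 2.45.

How far have the new bonds come? N3-C4 has covered 20% of the way to its product bond order, and N6-C8 has covered 23% of the way to its product bond order. On average the two forming bonds stand at 21% of their change in bond order. On the look of the saddle point, the blind forecast that the transition state would be central does not hold: the transition state is early. Along the path the bonds change in one stage.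

Now the energies. Here the level is M06-2X/def2-TZVP//B3LYP-D3(BJ)/def2-SVP in the gas phase, energies are told in free energy (low modes after Grimme, 1 M) and a barrier is measured from the separated molecules, save where something else is named. Start with the two ends of the step, where the calculation finds a reaction energy that comes to -52.1 kcal/mol in free energy (low modes after Grimme, 1 M) between the separate, relaxed molecules of the two sides at M06-2X/def2-TZVP//B3LYP-D3(BJ)/def2-SVP in the gas phase.

Next, the cost of reaching the saddle point, partner by partner. Partner A takes 17.9 kcal/mol of electronic energy to distort partner A into its transition-state shape at B3LYP-D3(BJ)/def2-SVP in the gas phase. Partner B takes 9.8 kcal/mol of electronic energy to distort partner B into its transition-state shape at B3LYP-D3(BJ)/def2-SVP in the gas phase. Brought into contact, the two have an electronic interaction energy of -14.3 kcal/mol between the two distorted partners at the transition state at B3LYP-D3(BJ)/def2-SVP in the gas phase. The 17.9 kcal/mol of electronic energy to distort partner A, the 9.8 kcal/mol of electronic energy to distort partner B and the electronic interaction energy of -14.3 kcal/mol between them add up to the barrier of 13.4 kcal/mol in electronic energy above the separated molecules at B3LYP-D3(BJ)/def2-SVP in the gas phase.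

In free energy, the step faces a barrier of 33.5 kcal/mol in free energy (low modes after Grimme, 1 M) above the separated molecules at M06-2X/def2-TZVP//B3LYP-D3(BJ)/def2-SVP in the gas phase. The blind forecast of 28.0 kcal/mol for the barrier in free energy (low modes after Grimme, 1 M) above the separated molecules at M06-2X/def2-TZVP//B3LYP-D3(BJ)/def2-SVP in the gas phase lies 5.5 kcal/mol under the calculated value.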